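What did the forecaster think on first seeing `O=[CH:5][NH:6][C:8](O)=[O:2]` next to `[H]/[N:6]=[C:8](\O)[O:2][CH:5]=O`? The forecaster pictured a formyl group sliding from nitrogen to oxygen within one molecule. You can read the bookkeeping off the drawings yourself. C5 is the formyl carbon, N6 the nitrogen that carries it, C8 the carbon of the neighbouring acid group, and O2 the oxygen doubly bonded to C8. N6-C5 breaks. C5-O2 forms. On paper N6-C8 rises to a double bond, and C8-O2 drops to a single bond. The reacting atoms N6, C8, O2 and C5 close a ring of four atoms at the saddle point.

How did the reasoning go from there? The forecaster argued that a migration through so small a ring should be costly. It reasoned that the migrating carbon would have to pass a point where both of its partial bonds are long and weak. It thought that the ring angles would be poor there, and that the conjugation between N6 and C5 would be given up while the new conjugation on the oxygen side was still missing. The forecaster assumed that the hydroxyl group on C8 and the oxygen O2 would help somewhat, but that this help would fall short of the cost of the ring. From this the forecaster concluded that the barrier would be high. On geometry, the forecaster pictured C5 bridging nitrogen and oxygen, with the two partial bonds expected to lie close to each other in length. It expected the new bond to oxygen to be the somewhat longer of the two. A bridge of that kind, the forecaster judged, should count as a central transition state.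

Now let us go through the calculation, geometry to begin with. Where does the breaking bond start? The optimised reactant has an N6-C5 distance of 1.39 Å at the reactant end of the path. At the saddle point the same bond shows an N6-C5 distance of 1.89 Å at the transition state. The forecast of 1.78 Å for N6-C5 came out 0.11 Å too short, which counts as a hit. And the new bond? The saddle point has a C5-O2 distance of 1.74 Å, on the way to a C5-O2 distance of 1.38 Å at the product end of the path. For this contact, the blind forecast of 1.85 Å for C5-O2 at the transition state came out 0.11 Å too long, which counts as a hit. The guess that the new bond to oxygen would be the longer of the two did not hold, though: at the saddle point it is the shorter. The structure is a true saddle point with a single imaginary frequency of 446i cm-1, and the path runs in one stage.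

How high does the molecule have to go? You need the convention for that: the level is ωB97M-V/def2-TZVP//B3LYP-D3(BJ)/def2-SVP in the gas phase and the energies are given in electronic energy, unless something else is named; a barrier is counted from the minimum at the reactant end of the path. The climb comes out as a barrier of 47.5 kcal/mol in electronic energy above the minimum at the reactant end of the path at ωB97M-V/def2-TZVP//B3LYP-D3(BJ)/def2-SVP in the gas phase. On the height, the blind forecast of 40.0 kcal/mol for the barrier in electronic energy above the minimum at the reactant end of the path at ωB97M-V/def2-TZVP//B3LYP-D3(BJ)/def2-SVP in the gas phase came out 7.5 kcal/mol too low. The far end of the path lies at a reaction energy of 25.2 kcal/mol in electronic energy between the minima at the two ends of the path at ωB97M-V/def2-TZVP//B3LYP-D3(BJ)/def2-SVP in the gas phase.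

How far have the bonds come at the top? A word on the bookkeeping: charges are IAO charges and bond orders are Wiberg bond orders in the IAO basis, at B3LYP-D3(BJ)/def2-SVP. You find N6-C5 with a bond order of 0.43 at the transition state and C5-O2 with a bond order of 0.49. The two bonds of the backbone stand at N6-C8 with a bond order of 1.51 and C8-O2 with a bond order of 1.25. In terms of progress, N6-C5 has covered 62% of the way to its product bond order, and C5-O2 has covered 50% of the way to its product bond order. As a mean, the two forming and breaking bonds have made 56% of their change in bond order on average. That brings you to the place of the saddle point along the path: the blind forecast that the transition state would be central holds: the transition state is central.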